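The azide `COC[N:8]=[N+:3]=[N-:6]` carries a methoxymethyl group on N8, one end of the chain of N8, N3 and N6, and N6 at the other end bears no substituent. The alkene `[CH2:5]=[C:4](C)OC` has a methoxy group and a methyl group both on C4, and C5 is a bare methylene end. Either end of the azide can bond to either end of the alkene, and the pairing gives each path its name.

One path, substituted carbon at substituted nitrogen, is drawn as `COC[N:8]=[N+:3]=[N-:6].CO[C:4](C)=[CH2:5]>>COC[N:8]1[N:3]=[N:6][CH2:5][C@:4]1(C)OC`: here N8-C4 and N6-C5 form. The rival path, substituted carbon at terminal nitrogen, is drawn as `COC[N:8]=[N+:3]=[N-:6].CO[C:4](C)=[CH2:5]>>COC[N:8]1[N:3]=[N:6][C@:4](C)(OC)[CH2:5]1`: here N8-C5 and N6-C4 form. The product `COC[N:8]1[N:3]=[N:6][CH2:5][C@:4]1(C)OC` has C4, with its methoxy and methyl groups, bonded to N8. The product `COC[N:8]1[CH2:5][C@@:4](C)(OC)[N:6]=[N:3]1` has the same carbon bonded to N6, and the methylene C5 bonded to N8. Each product is a five-membered ring of N8, N3, N6, C4 and C5, and in each C4-C5 and N8-N3 drop to single bonds.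

The forecaster reasoned that the methoxy oxygen would push electron density onto C5. C4 should be able to carry a developing positive charge, with the methoxy oxygen beside it as support. The forecaster pictured N6 as the electrophilic end of the azide and N8 as the richer end. Pairing C5 with N6 and C4 with N8 should match these polarities, and the rival pairing should be a mismatch that would raise the barrier. The meeting of two substituted atoms should count against the matched pairing, but the forecaster judged that the polarization would outweigh it. The forecaster expected that the substituted carbon at substituted nitrogen path would have the lower barrier by a clear margin.

The setting, unless another is named: electronic energy, ωB97M-V/def2-TZVP//B3LYP-D3(BJ)/def2-SVP, the gas phase, with a barrier measured from the separated molecules. On the barriers, the blind forecast that the substituted carbon at substituted nitrogen path would have the lower barrier holds: the barrier in electronic energy above the separated molecules at ωB97M-V/def2-TZVP//B3LYP-D3(BJ)/def2-SVP in the gas phase on the substituted carbon at terminal nitrogen path, 26.3 kcal/mol, is higher than that on the substituted carbon at substituted nitrogen path, 21.1 kcal/mol. As for the size of the gap, the blind forecast of 4.0 kcal/mol for the gap by which the substituted carbon at substituted nitrogen path would lie below the other, both barriers taken in electronic energy above the separated molecules at ωB97M-V/def2-TZVP//B3LYP-D3(BJ)/def2-SVP in the gas phase, came out 1.2 kcal/mol too small, which counts as a hit. The substituted carbon at substituted nitrogen path is favoured over the substituted carbon at terminal nitrogen path, of the paths computed, and the barrier in electronic energy above the separated molecules at ωB97M-V/def2-TZVP//B3LYP-D3(BJ)/def2-SVP in the gas phase of the substituted carbon at substituted nitrogen path lies 5.2 kcal/mol below that of the substituted carbon at terminal nitrogen path.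

Both transition states have the reacting atoms in a ring of five atoms. Where do they stand along their paths? The bond orders are of Wiberg's kind, in the IAO basis, at B3LYP-D3(BJ)/def2-SVP. The transition state is early in both paths. The mean share of their change in bond order that the two forming bonds have made at the transition state of the substituted carbon at terminal nitrogen path, 34%, and that at the transition state of the substituted carbon at substituted nitrogen path, 35%, are about the same.

The two forming bonds can then be taken one at a time. On the matched pairing of labels, N8-C4 stands at 24% of its change in bond order at the transition state of the substituted carbon at substituted nitrogen path, and N6-C5 stands at 45% of its change in bond order. At the transition state of the substituted carbon at substituted nitrogen path, N8-C4 is less advanced than N6-C5. Turning to the rival pairing, N8-C5 stands at 36% of its change in bond order at the transition state of the substituted carbon at terminal nitrogen path, and N6-C4 stands at 33% of its change in bond order. At the transition state of the substituted carbon at terminal nitrogen path, N8-C5 and N6-C4 are about equally far along. One number describes this balance at each saddle point: the synchronicity at the transition state of the substituted carbon at substituted nitrogen path, 0.71, is smaller than that at the transition state of the substituted carbon at terminal nitrogen path, 0.96.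

Now the two rings as products. The reaction energy in electronic energy between the separate, relaxed molecules of the two sides at ωB97M-V/def2-TZVP//B3LYP-D3(BJ)/def2-SVP in the gas phase on the substituted carbon at terminal nitrogen path, -29.4 kcal/mol, and that on the substituted carbon at substituted nitrogen path, -30.2 kcal/mol, are about the same. A final comparison sets the barriers at the level of the geometries side by side: the barrier in electronic energy above the separated molecules at B3LYP-D3(BJ)/def2-SVP in the gas phase on the substituted carbon at terminal nitrogen path, 18.8 kcal/mol, is higher than that on the substituted carbon at substituted nitrogen path, 13.8 kcal/mol.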